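Start with what sits on the reacting atoms in `C[C@H:3]1[CH:4]=[C:9](c2ncco2)[CH2:1][C:2](=O)[O:7]1`. C3 carries a methyl group and one hydrogen, and it is the stereocentre of the molecule. C4, its neighbour in the ring, carries one hydrogen and is double-bonded to C9. C9 carries an oxazole ring, joined through the ring carbon that stands between the nitrogen and the oxygen of that ring. C1 is a methylene with two hydrogens, and it links C9 to C2. C2 is the carbonyl carbon of the ester group, and O7 is the ester oxygen, which joins C2 back to C3.

Taken as a whole, the reactant `C[C@H]1C=C(c2ncco2)CC(=O)O1` is a cyclic ester: a six-membered ring of five carbons and one oxygen, with one double bond in the ring.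

The whole change as drawn is `C[C@H:3]1[CH:4]=[C:9](c2ncco2)[CH2:1][C:2](=O)[O:7]1>>C/[CH:3]=[CH:4]/[C:9](c1ncco1)=[CH2:1].O=[C:2]=[O:7]`. Two ring bonds break in this step, C1-C2 and C3-O7, and the ring opens into two pieces. C2 leaves with both of its oxygens as carbon dioxide, `O=[C:2]=[O:7]`, and O7-C2 rises to a double bond. The four carbons C1, C9, C4 and C3 stay joined as a chain. In that chain, C1-C9 rises to a double bond, C4-C3 rises to a double bond, and C9-C4 drops to a single bond.

The product is the diene `[CH2:1]=[C:9](/[CH:4]=[CH:3]/C)c1ncco1`. The methyl group stays on C3, which now carries one hydrogen and is no longer a stereocentre. In the drawn product, the methyl group and C9 stand on opposite sides of the double bond at C3. C1 is now the methylene end of the diene. The oxazole ring stays on C9, an inner carbon of the diene, with all of its own atoms and bonds as they were in the reactant.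

This reaction's class has a card, which rests on 53 reactions of our own computing; each is, as drawn, a retro-hetero-Diels-Alder loss of carbon dioxide from a 3,6-dihydro-2-pyranone to a diene, and has a path that joins its two ends; all of them are computed here along the path that forms the new stereogenic double bond in the (E) form, and start from a 3,6-dihydro-2-pyranone with groups at position 6 and on the double bond. The level is ωB97M-V/def2-TZVP//B3LYP-D3(BJ)/def2-SVP in the gas phase, the energies are electronic, and a barrier counts from the minimum at the reactant end of the path. The card's barriers have a median of 40.6 kcal/mol; eight of ten lie between 36.3 kcal/mol and 50.2 kcal/mol. How far such an estimate carries, the members show: left out in turn and given the median of the others, they are missed by 4.9 kcal/mol on the mean; for 21% of them the estimate lies within two kcal/mol. Made without this reaction, the estimate is 40.6 kcal/mol. Computed for this reaction itself, the barrier is 40.6 kcal/mol. This barrier lies inside the span in which eight of ten of the card's barriers lie. The estimate came out exactly right, to the tenth; the card's mean error is 4.9 kcal/mol. At the saddle point, for C1-C2 the card's middle eight tenths run from 1.69 Å to 1.81 Å, the card's estimate is 1.74 Å, the calculated length 1.72 Å; for C3-O7 the card's middle eight tenths run from 2.20 Å to 2.26 Å, the card's estimate is 2.23 Å, the calculated length 2.24 Å. The saddle point is central, judged by how far the bond changes have come.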